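`C1CC([C:3]2(C3CCC3)[N:6]=[N:1][CH2:8][S:9]2)C1`

Look at C3 in the ring: what does it carry? Two cyclobutyl groups, each a four-membered carbon ring joined through one of its carbons, and C3 is also bonded to N6 and S9. On the other side of the sulfur sits C8, a methylene carbon with two hydrogens, bonded to S9 and N1. N1 and N6 are joined by a double bond. Written out, the reaction runs `C1CC([C:3]2(C3CCC3)[N:6]=[N:1][CH2:8][S:9]2)C1>>C1CC([C-:3](C2CCC2)[S+:9]=[CH2:8])C1.[N:6]#[N:1]`. As drawn, from left to right, this step is a loss of dinitrogen from a 2,5-dihydro-1,3,4-thiadiazole to a reactive thiocarbonyl ylide, which goes on to a thiirane in the Barton-Kellogg olefination.

What is the reactant, then? A five-membered ring of C3, N6, N1, C8 and S9, holding one sulfur and two nitrogens. Which bonds break? Two ring bonds, C8-N1 and N6-C3, one at each end of the nitrogen pair. What is lost from the ring? A molecule of dinitrogen made of N1 and N6, in which N1-N6 rises to a triple bond. And what is new in the other product? It is an open chain: C8-S9 rises to a double bond, S9 bears a formal positive charge, and C3 bears a formal negative charge.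

In the steps of this class one molecule passes through the saddle point; either barrier is a height above the reactant at its lowest located minimum; energies, harmonic frequencies and geometries are from B3LYP-D3(BJ)/def2-SVP, gas phase. Zero-point energy is what a molecule's vibrations keep at absolute zero; a barrier takes in its change from starting point to saddle point. With zero-point energy the barrier of this step reads 28.5 kcal/mol, in electronic energy 31.3 kcal/mol: they differ by the correction, -2.8 kcal/mol. -2.5 kcal/mol is the median correction over 36 of the class's steps, and -2.8 kcal/mol to -2.3 kcal/mol holds four in five of them; the step told here lies at the lower end of that range. To estimate a further step of this class, take 2.5 kcal/mol off its electronic barrier and expect to be within 0.3 kcal/mol, as for at least four in five counted steps. For this step the median correction gives 28.8 kcal/mol, the computed barrier 28.5 kcal/mol: a gap of 0.3 kcal/mol, inside the margin.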